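The drawing `COC(=O)[C:7]([C:3](C(C)C)=[CH2:6])=[N+:5]=[N-:9]>>COC(=O)[C:7]1=[C:3](C(C)C)[CH2:6][N:9]=[N:5]1` places a methyl ester group on C7 and an isopropyl group on C3. As drawn, from left to right, this step is a 1,5-electrocyclisation of a vinyldiazo compound to a 3H-pyrazole. The reactant is overall neutral, and its diazo unit is drawn with C7 doubly bonded to N5, which carries the formal positive charge, and N5 doubly bonded to N9, the terminal nitrogen, which carries the formal negative charge. C7 bears no hydrogen: its other two partners are the ester carbon and C3. C3 bears the isopropyl group and is doubly bonded to C6, a methylene end with two hydrogens. The new bond is C6-N9, between the terminal nitrogen and the methylene end, and it closes a ring of five atoms: C7, C3, C6, N9 and N5. C3-C7 rises to a double bond, and C6-C3 and C7-N5 each drop to a single bond. The product carries no formal charges. All barriers rest on electronic energies from B3LYP-D3(BJ)/def2-SVP; nothing was optimised in a solvent model: the gas-phase geometries are kept, and the energy in such a model is computed on them as they are; a barrier is counted from the reactant at its lowest located minimum. This step's barrier stands at 25.3 kcal/mol in a conductor-like polarizable continuum model of acetonitrile and at 24.9 kcal/mol in the SMD (solvation model based on density) continuum model of acetonitrile; the shift with the change of model is -0.4 kcal/mol. Looking at all 97 counted steps of this class, this change of model moves the barrier by -0.6 kcal/mol in the median; -0.7 kcal/mol to -0.3 kcal/mol covers eight of ten steps; this step belongs to those counted and lies within that span. Turning to a further step of this class, the estimate of the barrier in the SMD model of acetonitrile is the value in the conductor-like model of acetonitrile less 0.6 kcal/mol, plus or minus 0.3 kcal/mol (so far does the span reach from its median); such a margin leaves each model's own error aside. This step's barrier by the rule is 25.3 kcal/mol less 0.6 kcal/mol, which is 24.7 kcal/mol; computed in the SMD model of acetonitrile, the barrier is 24.9 kcal/mol, a distance of 0.2 kcal/mol, inside the margin; the barrier in the conductor-like model of acetonitrile, left as it is, lies 0.4 kcal/mol from the value computed in the SMD model of acetonitrile.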